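Look at the two molecules as drawn before anything else. The first is `O1C2[CH:2]([OH:7])[CH:9]12`: a three-membered carbon ring and an epoxide ring that share one carbon-carbon bond. C9 belongs to both rings. C2 belongs to the carbon ring alone, and it carries the hydroxyl group, O7 with its hydrogen H7. The second molecule is carbon dioxide, `O=[C:3]=[O:8]`, with C3 in the middle and O8 at one end. The product is `O=[C:3]([OH:8])[CH:9]1OC1[CH:2]=[O:7]`.

Which bonds have to change? C9-C3 forms, and O8-H7 forms. C9-C2 breaks, and O7-H7 breaks. In the drawn product the epoxide ring is still there, C2 has become an aldehyde carbon, and C9 bears a carboxylic acid group. You can trace the reacting atoms round a loop: C3, O8, H7, O7, C2, C9. At the transition state the reacting atoms form a ring of six atoms.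

What would you say with the drawings alone? A forecaster who saw no number tried it. The forecaster reasoned that the carbon events should govern the path, with C9 attacking C3 as the cage bond loosens. It reasoned that charge would then separate between the oxygens of carbon dioxide and C2. The forecaster expected H7 to move only once that separation had developed, so that the proton shift would come as a separate second stage behind the single transition state. The forecaster thought that carbon dioxide is a reluctant partner that has to bend and that the cage bond has to stretch, so it expected the transition state to be central. The forecaster judged that the barrier should be tempered by what the opening cage releases and inflated by the poor partner.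

Now walk the path with me. Two conventions come before the numbers: unless something else is named, an energy here is an electronic energy at B3LYP-D3(BJ)/def2-SVP in the gas phase, and a barrier is counted from the complex of the two partners; and bond orders are Wiberg bond orders in the IAO basis.

Where is the top of the hill? The transition state comes at 37% of the stretch of the path in which the bonds change. Look there at the two carbon-carbon bonds of C9 and then at the two bonds of H7: 37% into the stretch of the path in which the bonds change, the electronic energy at B3LYP-D3(BJ)/def2-SVP in the gas phase stands at 27.1 kcal/mol above the complex of the two partners; C9-C3 is 1.89 Å long (bond order 0.47), O8-H7 is 1.55 Å long (0.18), C9-C2 is 1.82 Å long (0.55), O7-H7 is 1.02 Å long (0.67). On where that summit lies, the blind forecast that the transition state would be central does not hold: judged by how far the bond changes have come, the transition state is early.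

How high is it? The path's own summit amounts to a 27.1 kcal/mol barrier in electronic energy above the complex of the two partners at B3LYP-D3(BJ)/def2-SVP in the gas phase. A single-point energy on the same geometry yields a 30.9 kcal/mol barrier in electronic energy above the complex of the two partners at ωB97M-V/def2-TZVP//B3LYP-D3(BJ)/def2-SVP in the gas phase. For the height, the blind forecast of 30.0 kcal/mol for the barrier in electronic energy above the complex of the two partners at B3LYP-D3(BJ)/def2-SVP in the gas phase was 2.9 kcal/mol too high.

And where is the hydrogen at the summit? C9-C3 is further along than O8-H7 at the transition state. Now move to a point on the product side of the summit. Keep your eye on H7 there, and ask which oxygen it sits on: 75% into the stretch of the path in which the bonds change, the electronic energy at B3LYP-D3(BJ)/def2-SVP in the gas phase stands at 0.2 kcal/mol below the complex of the two partners; C9-C3 is 1.63 Å long (bond order 0.86), O8-H7 is 1.01 Å long (0.67), C9-C2 is 2.14 Å long (0.15), O7-H7 is 1.49 Å long (0.18).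

Do the bonds change one after the other? Two markers help you here: C9-C3 reaches half of its change at 37% of the stretch of the path in which the bonds change, and O8-H7 reaches half of its change at 60% of that stretch. As to the sequence, the blind forecast that C9-C3 would change before O8-H7 along the path holds: along the path O8-H7 lags behind C9-C3. Does that lag split the path into separate parts? The forecast that the path would run in two stages does not hold: along the path the bonds change in one stage.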